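I start with what is drawn. The diene is `C[C:6]1=[CH:9]C[CH:4]=[CH:3]1`, a five-membered ring with a methylene group between C9 and C4. Its four reacting carbons run C9, C6, C3, C4. A methyl group sits on C6, an inner carbon of that chain. C9 and C4 each carry a hydrogen. The partner is `[CH2:7]=[CH:2]C(=O)C(F)(F)F`. Its alkene is C2-C7. C2 bears the ketone carbonyl, and behind that carbonyl stands the trifluoromethyl group. C7 is a plain methylene end.

Now the bonds. I write the whole change down: `C[C:6]1=[CH:9]C[CH:4]=[CH:3]1.O=C(C(F)(F)F)[CH:2]=[CH2:7]>>C[C:6]1=[CH:3][C@H:4]2C[C@@H:9]1[C@@H:2](C(=O)C(F)(F)F)[CH2:7]2`. C9-C2 forms. C4-C7 forms. C9-C6 drops to a single bond. C3-C4 drops to a single bond. C2-C7 drops to a single bond. C6-C3 rises to a double bond. The reacting atoms make a ring of six at the transition state, endo, with the enone s-cis. The product is the bicycle `CC1=C[C@@H]2C[C@H](C(=O)C(F)(F)F)[C@H]1C2`.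

The step is clear to me. The open part is the height. How high is the barrier? And does one saddle point give one number, or does the number depend on how the energy is evaluated?

I fix a convention and commit to it: energies are given in electronic energy at ωB97M-V/def2-TZVP//B3LYP-D3(BJ)/def2-SVP in the gas phase, unless something else is named, and a barrier is counted from the separated molecules. For this saddle point the calculation finds a barrier in electronic energy above the separated molecules at ωB97M-V/def2-TZVP//B3LYP-D3(BJ)/def2-SVP in the gas phase that comes to 6.1 kcal/mol.

What do other levels make of the same geometries? I set them side by side: on the geometries optimised at B3LYP-D3(BJ)/def2-SVP, the saddle point's and those of the minima on both sides, the barrier in electronic energy above the separated molecules in the gas phase comes to -1.3 kcal/mol at B3LYP-D3(BJ)/def2-SVP, 2.8 kcal/mol at M06-2X/6-311+G(d,p), 1.6 kcal/mol at M06-2X/6-31G(d), -3.2 kcal/mol at PBE0-D3(BJ)/def2-SVP and 6.1 kcal/mol at ωB97M-V/def2-TZVP.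

Next I take each shift against the geometry's own level, one at a time. In electronic energy in the gas phase, the change from B3LYP-D3(BJ)/def2-SVP to M06-2X/6-311+G(d,p)//B3LYP-D3(BJ)/def2-SVP raises the barrier, counted from the separated molecules, by 4.2 kcal/mol. In electronic energy in the gas phase, the change from B3LYP-D3(BJ)/def2-SVP to M06-2X/6-31G(d)//B3LYP-D3(BJ)/def2-SVP raises the barrier, counted from the separated molecules, by 2.9 kcal/mol. In electronic energy in the gas phase, the change from B3LYP-D3(BJ)/def2-SVP to PBE0-D3(BJ)/def2-SVP//B3LYP-D3(BJ)/def2-SVP lowers the barrier, counted from the separated molecules, by 1.8 kcal/mol.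

The medium comes at the end. What does a continuum around the molecules do to the barrier? I begin with acetonitrile: going from the gas phase to a conductor-like polarizable continuum model of acetonitrile at B3LYP-D3(BJ)/def2-SVP, in electronic energy, moves the barrier, counted from the separated molecules, by 0.7 kcal/mol, which counts as about the same. With the other model of that solvent, going from the gas phase to the SMD (solvation model based on density) continuum model of acetonitrile at B3LYP-D3(BJ)/def2-SVP, in electronic energy, moves the barrier, counted from the separated molecules, by 0.1 kcal/mol, which counts as about the same. Then toluene: going from the gas phase to a conductor-like polarizable continuum model of toluene at B3LYP-D3(BJ)/def2-SVP, in electronic energy, moves the barrier, counted from the separated molecules, by 0.3 kcal/mol, which counts as about the same. And once again for toluene, going from the gas phase to the SMD (solvation model based on density) continuum model of toluene at B3LYP-D3(BJ)/def2-SVP, in electronic energy, moves the barrier, counted from the separated molecules, by 0.6 kcal/mol, which counts as about the same.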